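Let's read the step as drawn: `C[C:8](C)=[S+:2][O-:3].O=[N+]([O-])c1cccc([C:4]#[CH:6])c1>>C[C:8]1(C)[S:2][O:3][CH:6]=[C:4]1c1cccc([N+](=O)[O-])c1`. What sits on the reacting atoms? C8 carries two methyl groups and is doubly bonded to S2, which bears O3. On the other molecule, C4 carries the phenyl ring with its nitro group in the meta position, C6 carries a hydrogen, and a triple bond joins C4 and C6. Which bonds have to change? C8-C4 and O3-C6 are the new bonds. C8-S2 drops to a single bond, and C4-C6 ends as a double bond. The product ring holds five atoms: C8, S2, O3, C6 and C4.

As drawn, from left to right, this step is a 1,3-dipolar cycloaddition of a sulfine (a thiocarbonyl oxide) to an alkyne.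

What would you estimate from the structures alone? The forecaster reasoned that the nitro group would polarize the empty orbital of the alkyne and put its larger coefficient on C6. It argued that a bond from C8 to C4 would be the less favorable orbital match. The forecaster also reasoned that the aryl ring on C4 would press against the two methyl groups on C8 and raise the barrier. For the energy of the whole step, the forecaster reasoned that trading the triple bond for a double bond and two new single bonds should release a great deal of energy. It expected the weak sulfur-oxygen single bond and the sulfine's lost stabilization to take back part of that gain. Conjugation of the nitrophenyl ring with the new double bond should recover a little.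

Now fix the convention: what follows is electronic energy at ωB97M-V/def2-TZVP on geometries from B3LYP-D3(BJ)/def2-SVP in the gas phase wherever nothing else is named, with each barrier counted from the separated molecules. How high is the climb? The calculation arrives at a barrier of 23.0 kcal/mol in electronic energy above the separated molecules at ωB97M-V/def2-TZVP//B3LYP-D3(BJ)/def2-SVP in the gas phase. The blind forecast of 22.0 kcal/mol for the barrier in electronic energy above the separated molecules at ωB97M-V/def2-TZVP//B3LYP-D3(BJ)/def2-SVP in the gas phase lies 1.0 kcal/mol under the calculated value and counts as a hit.

What happens when you change the kind of energy? Next in line comes a barrier of 23.9 kcal/mol in electronic energy with zero-point energy above the separated molecules at ωB97M-V/def2-TZVP//B3LYP-D3(BJ)/def2-SVP in the gas phase. The enthalpy of activation is the enthalpy difference between the saddle point and the starting point: electronic energy plus the zero-point and thermal terms, with the pressure-volume term included. For enthalpy you get a barrier of 23.4 kcal/mol in enthalpy above the separated molecules at ωB97M-V/def2-TZVP//B3LYP-D3(BJ)/def2-SVP in the gas phase. Free energy brings a barrier of 36.9 kcal/mol in free energy (harmonic, 1 atm) above the separated molecules at ωB97M-V/def2-TZVP//B3LYP-D3(BJ)/def2-SVP in the gas phase. Treating the low modes after Grimme gives a barrier of 38.0 kcal/mol in free energy (low modes after Grimme, 1 atm) above the separated molecules at ωB97M-V/def2-TZVP//B3LYP-D3(BJ)/def2-SVP in the gas phase. The standard state comes next. The harmonic route has a barrier of 35.0 kcal/mol in free energy (harmonic, 1 M) above the separated molecules at ωB97M-V/def2-TZVP//B3LYP-D3(BJ)/def2-SVP in the gas phase, and the Grimme route has a barrier of 36.1 kcal/mol in free energy (low modes after Grimme, 1 M) above the separated molecules at ωB97M-V/def2-TZVP//B3LYP-D3(BJ)/def2-SVP in the gas phase.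

And where do you start counting? Every value so far starts at the separated molecules. Starting from the complex instead, you find a barrier of 29.2 kcal/mol in electronic energy above the complex of the two partners at ωB97M-V/def2-TZVP//B3LYP-D3(BJ)/def2-SVP in the gas phase. The Grimme route from that zero has a barrier of 31.0 kcal/mol in free energy (low modes after Grimme, 1 atm) above the complex of the two partners at ωB97M-V/def2-TZVP//B3LYP-D3(BJ)/def2-SVP in the gas phase.

Where does the step lead? It carries a -46.1 kcal/mol reaction energy in electronic energy between the separate, relaxed molecules of the two sides at ωB97M-V/def2-TZVP//B3LYP-D3(BJ)/def2-SVP in the gas phase. The blind forecast of -36.0 kcal/mol for the reaction energy in electronic energy between the separate, relaxed molecules of the two sides at ωB97M-V/def2-TZVP//B3LYP-D3(BJ)/def2-SVP in the gas phase lies 10.1 kcal/mol over the calculated value. The path has a -39.7 kcal/mol reaction energy in electronic energy between the minima at the two ends of the path at ωB97M-V/def2-TZVP//B3LYP-D3(BJ)/def2-SVP in the gas phase. The geometry method yields a -49.0 kcal/mol reaction energy in electronic energy between the minima at the two ends of the path at B3LYP-D3(BJ)/def2-SVP in the gas phase.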